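I start with what is drawn, group by group. In `CO[C:6](=[CH2:2])/[CH:3]=[CH:5]/OC` a methoxy group sits on C5 and another on C6. C2 is a bare methylene end, bonded to C6. C3 lies between C6 and C5, and it holds only a hydrogen. In `N#C[C:4]#[CH:1]` a cyano group sits on C4, and C1 holds a hydrogen. So C2 and C5 are the two ends of the chain, and C4 and C1 are the two carbons of the triple bond.

The whole change is `CO[C:6](=[CH2:2])/[CH:3]=[CH:5]/OC.N#C[C:4]#[CH:1]>>CO[C:6]1=[CH:3][C@H:5](OC)[CH:1]=[C:4](C#N)[CH2:2]1`. I read the new connections off it. C2-C4 forms. C5-C1 forms. C6-C3 rises to a double bond. C2-C6 drops to a single bond. C3-C5 drops to a single bond. C4-C1 drops from a triple to a double bond. The product holds a six-membered ring.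

The step drawn here, read from left to right, is a Diels-Alder reaction with an alkyne as the dienophile.

Before any number, I hear the forecaster out. The forecaster reasoned that both methoxy groups would push electron density into the diene. The forecaster reasoned that the cyano group would pull density out of the alkyne. The forecaster concluded that the barrier should lie below those of unactivated partners. The forecaster judged that the reaction energy should be strongly negative, with two pi bonds traded for two sigma bonds.

Now I commit to a setting: the setting, unless another is named: electronic energy, ωB97M-V/def2-TZVP//B3LYP-D3(BJ)/def2-SVP, the gas phase, with a barrier measured from the separated molecules. The climb to the saddle point comes out as a 21.0 kcal/mol barrier in electronic energy above the separated molecules at ωB97M-V/def2-TZVP//B3LYP-D3(BJ)/def2-SVP in the gas phase. On that climb, the blind forecast of 16.0 kcal/mol for the barrier in electronic energy above the separated molecules at ωB97M-V/def2-TZVP//B3LYP-D3(BJ)/def2-SVP in the gas phase turned out 5.0 kcal/mol too low.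

I go through the kinds of energy one at a time. With zero-point energy I write down a 21.6 kcal/mol barrier in electronic energy with zero-point energy above the separated molecules at ωB97M-V/def2-TZVP//B3LYP-D3(BJ)/def2-SVP in the gas phase. Enthalpy brings a 20.9 kcal/mol barrier in enthalpy above the separated molecules at ωB97M-V/def2-TZVP//B3LYP-D3(BJ)/def2-SVP in the gas phase.

The free energy of activation is the difference in Gibbs free energy between the transition state and the reactants, at a stated temperature and standard state. For this step I note a 32.9 kcal/mol barrier in free energy (harmonic, 1 atm) above the separated molecules at ωB97M-V/def2-TZVP//B3LYP-D3(BJ)/def2-SVP in the gas phase. Treating the low modes differently, I arrive at a 33.3 kcal/mol barrier in free energy (low modes after Grimme, 1 atm) above the separated molecules at ωB97M-V/def2-TZVP//B3LYP-D3(BJ)/def2-SVP in the gas phase. Changing the standard state, I get a 31.0 kcal/mol barrier in free energy (harmonic, 1 M) above the separated molecules at ωB97M-V/def2-TZVP//B3LYP-D3(BJ)/def2-SVP in the gas phase. Making both changes, I reach a 31.4 kcal/mol barrier in free energy (low modes after Grimme, 1 M) above the separated molecules at ωB97M-V/def2-TZVP//B3LYP-D3(BJ)/def2-SVP in the gas phase.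

Next I move the zero. The calculation puts the saddle point at a 23.0 kcal/mol barrier in electronic energy above the complex of the two partners at ωB97M-V/def2-TZVP//B3LYP-D3(BJ)/def2-SVP in the gas phase. The same zero in free energy yields a 26.4 kcal/mol barrier in free energy (harmonic, 1 atm) above the complex of the two partners at ωB97M-V/def2-TZVP//B3LYP-D3(BJ)/def2-SVP in the gas phase.

Last, I ask where the step leads. The path ends with a reaction energy of -56.6 kcal/mol in electronic energy between the minima at the two ends of the path at ωB97M-V/def2-TZVP//B3LYP-D3(BJ)/def2-SVP in the gas phase. The two sides stand at a reaction energy of -62.1 kcal/mol in electronic energy between the separate, relaxed molecules of the two sides at ωB97M-V/def2-TZVP//B3LYP-D3(BJ)/def2-SVP in the gas phase. The blind forecast of -50.0 kcal/mol for the reaction energy in electronic energy between the separate, relaxed molecules of the two sides at ωB97M-V/def2-TZVP//B3LYP-D3(BJ)/def2-SVP in the gas phase turned out 12.1 kcal/mol too high.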